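`CC(C)Cc1cc[n:5]cc1.[CH2:7]1[O:6][O:1]1`

Notes for later, one step only. Start with the atoms that react. N5 is the ring nitrogen of a pyridine and carries no substituent, and an isobutyl group sits on the ring carbon opposite N5. The other molecule is a three-membered ring. O6 and O1 are its two oxygens, joined to each other, and C7 is a methylene carbon bonded to both. The reaction as drawn is `CC(C)Cc1cc[n:5]cc1.[CH2:7]1[O:6][O:1]1>>CC(C)Cc1cc[n+:5]([O-:6])cc1.[CH2:7]=[O:1]`. As drawn, from left to right, this step is an oxidation of a pyridine at nitrogen to its N-oxide by a dioxirane.

Reading across the arrow, N5-O6 forms, O6-O1 breaks and O6-C7 breaks, so O6 moves out of the ring onto N5. O1-C7 rises to a double bond, which leaves formaldehyde. N5 ends with a formal plus charge and O6 with a formal minus charge.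

The forecaster reasoned that the lone pair on N5 would attack O6 along the axis of O6-O1. It thought that O6-C7 would stay a normal single bond while N5-O6 formed. It reasoned that O6-C7 would cleave only once O1 had taken up enough negative charge to push electrons toward C7. The forecaster concluded that N5-O6 would change before O6-C7. The forecaster pictured two stages: attack by N5 with stretching of O6-O1 would come first, and opening of the ring with loss of formaldehyde would come second. It reasoned that a very strong carbonyl double bond and a stable N-oxide should give a large driving force. The forecaster concluded that this driving force and a good nucleophile would make the transition state early. The forecaster guessed a number for the barrier as well.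

Now the path. Unless something else is named, an energy here is an electronic energy at B3LYP-D3(BJ)/def2-SVP in the gas phase and a barrier is counted from the complex of the two partners. By bond order is meant the Wiberg bond order in the IAO basis, by charge the IAO charge. Where does the transition state lie? The transition state is reached at 45% of the stretch of the path in which the bonds change. The three bonds at O6 are the ones to read there: N5-O6, O6-O1 and O6-C7. 45% into the stretch of the path in which the bonds change, the electronic energy at B3LYP-D3(BJ)/def2-SVP in the gas phase stands at 15.7 kcal/mol above the complex of the two partners; N5-O6 is 1.78 Å long (bond order 0.51), O6-O1 is 1.94 Å long (0.45), O6-C7 is 1.45 Å long (0.84). For the position of the saddle point, the blind forecast that the transition state would be early holds: early or late is judged here by the bond orders: on average the three forming and breaking bonds have come 37% of their way at the transition state (early under 40%, late over 60%), which makes it early; the place on the way, in per cent of the stretch, is a second measure.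

How high is the climb? The calculation gives a barrier of 24.3 kcal/mol at ωB97M-V/def2-TZVP//B3LYP-D3(BJ)/def2-SVP in the gas phase, in electronic energy, above the complex of the two partners. The path's own energies give a barrier of 15.7 kcal/mol at B3LYP-D3(BJ)/def2-SVP in the gas phase, in electronic energy, above the complex of the two partners. The blind forecast of 11.0 kcal/mol for the barrier in electronic energy above the complex of the two partners at B3LYP-D3(BJ)/def2-SVP in the gas phase proved 4.7 kcal/mol too low.

Do the bonds change together or one after the other? Along the path O6-O1 changes before O6-C7. O6-O1 reaches half of its change at 41% of the stretch of the path in which the bonds change, and O6-C7 reaches half of its change at 69% of that stretch. As to the sequence of N5-O6 and O6-C7, the blind forecast that N5-O6 would change before O6-C7 along the path has the numbers leaning for it: the bond orders at the transition state put N5-O6 ahead, though it does not lead by enough on every measure for a firm call. The forecast that the path would run in two stages does not hold: along the path the bonds change in one stage.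

Next point, same three bonds: N5-O6, O6-O1, O6-C7. 100% into the stretch of the path in which the bonds change, the electronic energy at B3LYP-D3(BJ)/def2-SVP in the gas phase stands at 23.9 kcal/mol below the complex of the two partners; N5-O6 is 1.27 Å long (bond order 1.23), O6-O1 is 2.50 Å long (0.06), O6-C7 is 2.02 Å long (0.18). The path goes on beyond the point at 100% of that stretch: the energy there is still 13.2 kcal/mol above the minimum at the product end of the path. Overall there is a -37.1 kcal/mol reaction energy at B3LYP-D3(BJ)/def2-SVP in the gas phase, in electronic energy, between the minima at the two ends of the path. On the same geometries the more reliable ωB97M-V/def2-TZVP gives this step a reaction energy of -30.1 kcal/mol.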